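Groups round the reacting atoms, straight from the drawing: `c1ccc(C[C:8](=[CH2:11])/[CH:5]=[CH:6]\[CH:10]=[CH:9]/[CH3:2])cc1>>c1ccc(C/[C:8]([CH3:11])=[CH:5]/[CH:6]=[CH:10]\[CH:9]=[CH2:2])cc1`. A benzyl group sits on C8, right next to the methylene end C11, and that is the one substituent on the chain. At the other end, C2 is a methyl carbon bonded to C9, and H2 is one of its three hydrogens. Note for later: the reactant is an open seven-carbon chain, running C11, C8, C5, C6, C10, C9, C2, with double bonds at C8-C11, C6-C5 and C9-C10. H2 travels from one end of this chain to the other: H2-C2 breaks and H2-C11 forms. The double bonds shift along the chain by one position. C2-C9, C10-C6 and C5-C8 each rise to a double bond, while C9-C10, C6-C5 and C8-C11 each drop to a single bond. In the product, C11 is a methyl carbon bearing the former H2, and C2 is a methylene end with two hydrogens.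

Of this reaction's class 38 reactions are computed by us and summarised on a card (the numbers of one class's reactions, counted together); each is, as drawn, a [1,7]-sigmatropic hydrogen shift; all of them start from a hepta-1,3,5-triene; for each the path counted is the one that forms the new double bonds in the (E) and (Z) forms. What changes across the card's reactions: the group on the carbon next to the far end carbon of Z,Z-hepta-1,3,5-triene; apart from that they are drawn alike. Energies are electronic energies at ωB97M-V/def2-TZVP//B3LYP-D3(BJ)/def2-SVP in the gas phase; a barrier counts from the minimum at the reactant end of the path. From 22.1 kcal/mol to 24.2 kcal/mol run the middle eight tenths of the card's barriers; the median of all is 23.5 kcal/mol. Tried on its own members, each left out in turn, the median of the others misses the calculated barrier by 0.9 kcal/mol on the mean; 97% of these estimates lie within two kcal/mol. For this reaction the estimate, the median of the other members, is 23.4 kcal/mol. Computed for this reaction itself, the barrier is 24.2 kcal/mol. This reaction's barrier falls at the upper edge of the span of eight of ten of the card's barriers, within 0.1 kcal/mol of that end. By 0.8 kcal/mol the estimate is too low: a miss about as large as the card's mean error, 0.9 kcal/mol. At the saddle point, for H2-C11 the card's middle eight tenths run from 1.36 Å to 1.39 Å, the card's estimate is 1.37 Å, the calculated length 1.38 Å; for H2-C2 the card's middle eight tenths run from 1.35 Å to 1.37 Å, the card's estimate is 1.36 Å, the calculated length 1.36 Å.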